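The ring in which the bonds change has five atoms at the saddle point, and the labels of the reaction as drawn name them: `COC(=O)[C:1](C)=[N+:8]=[N-:6].COC(=O)C[C:7]#[C:9]C>>COC(=O)C[C:7]1=[C:9](C)[C@:1](C)(C(=O)OC)[N:8]=[N:6]1`. The step drawn here, read from left to right, is a 1,3-dipolar cycloaddition of a diazo compound to an alkyne.

On the left, C1 carries a methyl group and an ester group and is joined to N8, while N6 stands at the end of the chain. As drawn, N8 bears the positive formal charge and N6 the negative one. C7 and C9 are the two carbons of the triple bond in the other molecule: C7 carries a methylene group with an ester group on it, and C9 carries a methyl group. Two bonds form, C1-C9 and N6-C7. C1-N8 drops to a single bond. C9-C7, drawn triple on the left, is drawn double on the right. The product is a ring of five atoms, and C1 holds its methyl and ester groups as a ring member.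

The saddle point and the minima on both sides were optimised at B3LYP-D3(BJ)/def2-SVP, and every other level in this discussion is a single point on those geometries. What follows concerns this one saddle point and these levels. How high is the barrier of this step? How much energy separates the two sides of the reaction? How far do these numbers differ from level to level?

Here the level is B3LYP-D3(BJ)/def2-SVP in the gas phase, energies are told in electronic energy and a barrier is measured from the separated molecules, save where something else is named. For the step as drawn, the calculation finds a 13.8 kcal/mol barrier at B3LYP-D3(BJ)/def2-SVP in the gas phase, in electronic energy, above the separated molecules. Two further levels share the first part of that name. One of them gives a 23.7 kcal/mol barrier at B3LYP/6-31G(d)//B3LYP-D3(BJ)/def2-SVP in the gas phase, in electronic energy, above the separated molecules. The other arrives at an 18.4 kcal/mol barrier at B3LYP-D3(BJ)/def2-TZVP//B3LYP-D3(BJ)/def2-SVP in the gas phase, in electronic energy, above the separated molecules. Two levels remain, under a second name. The one that keeps the basis set of the geometry's own level yields an 18.2 kcal/mol barrier at ωB97X-D/def2-SVP//B3LYP-D3(BJ)/def2-SVP in the gas phase, in electronic energy, above the separated molecules. The last of them comes to a 20.2 kcal/mol barrier at ωB97X-D/6-311+G(d,p)//B3LYP-D3(BJ)/def2-SVP in the gas phase, in electronic energy, above the separated molecules.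

The second question concerns the two ends of the path, taken in the same order of levels. The geometry's own level yields a reaction energy of -47.8 kcal/mol at B3LYP-D3(BJ)/def2-SVP in the gas phase, in electronic energy, between the separate, relaxed molecules of the two sides. Next comes a reaction energy of -40.6 kcal/mol at B3LYP/6-31G(d)//B3LYP-D3(BJ)/def2-SVP in the gas phase, in electronic energy, between the separate, relaxed molecules of the two sides. Then comes a reaction energy of -41.6 kcal/mol at B3LYP-D3(BJ)/def2-TZVP//B3LYP-D3(BJ)/def2-SVP in the gas phase, in electronic energy, between the separate, relaxed molecules of the two sides. The sequence continues with a reaction energy of -53.9 kcal/mol at ωB97X-D/def2-SVP//B3LYP-D3(BJ)/def2-SVP in the gas phase, in electronic energy, between the separate, relaxed molecules of the two sides. It closes with a reaction energy of -50.9 kcal/mol at ωB97X-D/6-311+G(d,p)//B3LYP-D3(BJ)/def2-SVP in the gas phase, in electronic energy, between the separate, relaxed molecules of the two sides.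

The third question returns to the barrier and sets each level against the geometry's own, again in the same order. The two levels that share the first part of its name stand at the head of the list. Going from B3LYP-D3(BJ)/def2-SVP to B3LYP/6-31G(d)//B3LYP-D3(BJ)/def2-SVP, in electronic energy in the gas phase, raises the barrier, counted from the separated molecules, by 9.9 kcal/mol. Next, going from B3LYP-D3(BJ)/def2-SVP to B3LYP-D3(BJ)/def2-TZVP//B3LYP-D3(BJ)/def2-SVP, in electronic energy in the gas phase, raises the barrier, counted from the separated molecules, by 4.6 kcal/mol. The two levels under the second name complete the comparison. For the first of them, going from B3LYP-D3(BJ)/def2-SVP to ωB97X-D/def2-SVP//B3LYP-D3(BJ)/def2-SVP, in electronic energy in the gas phase, raises the barrier, counted from the separated molecules, by 4.4 kcal/mol. Finally, going from B3LYP-D3(BJ)/def2-SVP to ωB97X-D/6-311+G(d,p)//B3LYP-D3(BJ)/def2-SVP, in electronic energy in the gas phase, raises the barrier, counted from the separated molecules, by 6.4 kcal/mol.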